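The bonds to be made and broken can be read from the reaction as drawn, `C[C:2](O)=[O:1].[H]/N=[C:3](/N)[N:4](N)N>>[H]/N=[C:3](/N)[O:1][C:2](C)(O)[N:4](N)N`. C2-N4 forms, O1-C3 forms, N4-C3 breaks, and C2-O1 drops to a single bond. In the acid, C2 is the carbonyl carbon: it carries a methyl group, a hydroxyl group and the doubly bonded O1. In the other molecule, C3 carries an imine nitrogen, an amino group and N4, and N4 itself bears two further amino groups. In the product, C2 has four single bonds, to the methyl group, the hydroxyl group, O1 and N4. O1 now links C2 to C3, and C3 keeps its imine nitrogen and its amino group. Read across the arrow, N4 has changed its carbon from C3 to C2, O1 has taken up the open site on C3, and two molecules have become one. The methyl group, the hydroxyl group and the three amino groups pass through the reaction as drawn with their connections intact.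

At the saddle point the reacting atoms form a ring of four atoms: C2, O1, C3 and N4. That saddle point and the minima on both sides were optimised at B3LYP-D3(BJ)/def2-SVP, and each other level named below is a single point on those same geometries. How high is the barrier to this exchange? How far does the number differ from one level to the next, and what does the dispersion term contribute?

The level is B3LYP-D3(BJ)/def2-SVP in the gas phase and the energies are given in electronic energy, unless something else is named; a barrier is counted from the separated molecules. The shifts come ahead of the barriers themselves. The geometry's own level carries a dispersion term, and the first shift in the calculation belongs to that term: at B3LYP-D3(BJ)/def2-SVP, in electronic energy, the D3(BJ) dispersion term lowers the barrier, counted from the separated molecules, by 8.2 kcal/mol. For the next level in line, in electronic energy in the gas phase, the change from B3LYP-D3(BJ)/def2-SVP to M06-2X/def2-TZVP//B3LYP-D3(BJ)/def2-SVP raises the barrier, counted from the separated molecules, by 4.8 kcal/mol. The remaining level is a further single point on the same structures, and there, in electronic energy in the gas phase, the change from B3LYP-D3(BJ)/def2-SVP to ωB97M-V/def2-TZVP//B3LYP-D3(BJ)/def2-SVP raises the barrier, counted from the separated molecules, by 3.9 kcal/mol.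

As for the barriers themselves, on the geometries optimised at B3LYP-D3(BJ)/def2-SVP, the saddle point's and those of the minima on both sides, the barrier in electronic energy above the separated molecules in the gas phase comes to 45.9 kcal/mol at B3LYP-D3(BJ)/def2-SVP, 54.1 kcal/mol at B3LYP/def2-SVP, 50.7 kcal/mol at M06-2X/def2-TZVP and 49.8 kcal/mol at ωB97M-V/def2-TZVP.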